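`C[C:9]1=[CH:1][C:2](=O)[C@H:8]1c1cccnc1`

A: Start with the groups. C8 carries one hydrogen and a pyridyl group, C9 beside it carries a methyl group and no hydrogen, C1 carries one hydrogen, and C2 is the carbonyl carbon.

B: How are those four carbons joined?

A: In one four-membered ring, a cyclobutenone: C2 to C1, C1 to C9 by the double bond, C9 to C8, and C8 back to C2.

B: And the change itself?

A: As drawn, the step is `C[C:9]1=[CH:1][C:2](=O)[C@H:8]1c1cccnc1>>C/[C:9]([CH:1]=[C:2]=O)=[CH:8]\c1cccnc1`.

B: Then the ring opens. Which bond goes?

A: C2-C8 breaks. That is the ring bond between the carbonyl carbon and the carbon bearing the pyridyl group.

B: Count for me: how many bonds break, how many form?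

A: One breaks and none forms. The other three bonds of the ring change order.

B: Which way does each go?

A: C2-C1 rises to a double bond, so C2 has two double bonds in the product, one to C1 and one to oxygen, and the open end is a ketene. C9-C8 rises to a double bond. C1-C9 drops to a single bond.

B: What becomes of the stereocentre at C8?

A: It is gone. In the reactant C8 holds hydrogen, the pyridyl group, C2 and C9. In the product C8 holds hydrogen, the pyridyl group and, by a double bond, C9.

B: Does the drawn double bond have a fixed arrangement?

A: Yes. The pyridyl group stands cis to the methyl group across C9-C8, and the ketene arm stands on the other side.

B: And the groups themselves?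

A: No bond of the methyl group or the pyridyl group changes. The reactant and the product are isomers, one molecule on each side.

B: How high is the saddle point between them?

A: Energies are electronic, at B3LYP-D3(BJ)/def2-SVP; the barrier is counted from the minimum at the reactant end of the path; each number in a solvent rests on single points at the gas-phase geometries and is set against the gas phase; 0.5 kcal/mol or less counts as about the same. The calculation gives a barrier of 20.6 kcal/mol in the gas phase.

B: The conductor-like model raises the barrier by 1.7 kcal/mol in acetonitrile and raises it by 0.9 kcal/mol in toluene.

A: SMD raises the barrier by 1.8 kcal/mol in acetonitrile and raises it by 1.2 kcal/mol in toluene.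

B: Which of the two continuum models is used, the conductor-like one or SMD, moves the barrier by no more than 0.5 kcal/mol for either solvent.

A: Charges are IAO charges. The labelled atoms are the carbons C1, C2, C8 and C9 of the drawn ring, and at them C2-C8 breaks, C2-C1 and C9-C8 rise to double bonds, and C1-C9 drops to a single bond.

B: Signs aside, the labelled atoms bear 0.16 e more charge at the transition state than at the reactant end of the path.

A: Of every 100 steps computed alike whose labelled atoms bear over 0.10 e more charge, signs aside, at the transition state, acetonitrile in the conductor-like model lowers the barrier in 64, leaves it about the same in 20 and raises it in 16: this step is one of the 16 with the higher barrier; in SMD acetonitrile raises this step's barrier.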